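`C[N+:4](=[CH2:8])[N-:5]C(=O)C(F)(F)F.C/[CH:6]=[CH:2]\C=O`

Bonds to make and bonds to break, then: C8 and N5 of `C[N+:4](=[CH2:8])[N-:5]C(=O)C(F)(F)F` each have to take a new bond to one end of the carbon-carbon double bond in `C/[CH:6]=[CH:2]\C=O`, and those two ends are C2 and C6. As drawn, no atom loses its neighbour outright: C8-N4 drops to a single bond, and C2-C6 drops to a single bond. Let us mark the board before we go on. C8 is the methylene end of the dipole, N4 carries the formal plus charge and a methyl group, and N5 carries the formal minus charge and the trifluoroacetyl group. On the other molecule, C2 bears the formyl group and C6 bears the methyl group.

The atoms can pair up in two ways. In `C[N+:4](=[CH2:8])[N-:5]C(=O)C(F)(F)F.C/[CH:6]=[CH:2]\C=O>>C[N:4]1[CH2:8][C@@H:2](C=O)[C@@H:6](C)[N:5]1C(=O)C(F)(F)F`, C8-C2 forms and N5-C6 forms, and the ring reads N4, C8, C2, C6, N5. In `C[N+:4](=[CH2:8])[N-:5]C(=O)C(F)(F)F.C/[CH:6]=[CH:2]\C=O>>C[N:4]1[CH2:8][C@@H:6](C)[C@@H:2](C=O)[N:5]1C(=O)C(F)(F)F`, C8-C6 forms and N5-C2 forms, and the ring reads N4, C8, C6, C2, N5. Each of these products is a five-membered ring with its two nitrogens still bonded to each other. The formyl-bearing carbon ends up on a carbon in one pairing and on a nitrogen in the other, and the paths take their names from that. Each pairing then comes in two shapes: endo has the formyl group pointing to the side of the dipole's middle atom, exo away from it. That gives us four paths from one pair of molecules.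

So we have some questions to write up. Does the pairing separate the barriers, or does the shape? At each saddle point, do the two new bonds come on evenly, or does one run out in front? Before we can talk about progress we need a yardstick: by bond order is meant the Wiberg bond order in the IAO basis, at B3LYP-D3(BJ)/def2-SVP.

Let us walk through the four structures, watching the labels as we go, since the atoms in each distance change with the pairing. Start with C2 meeting C8 in the exo shape. The optimised structure has C8-C2 at 2.23 Å and N5-C6 at 2.20 Å at the transition state of the exo formyl-bearing carbon at carbon path, and on average the two forming bonds stand at 33% of their change in bond order. Now the endo shape of that pairing, where we read C8-C2 at 2.24 Å and N5-C6 at 2.14 Å at the transition state of the endo formyl-bearing carbon at carbon path, and on average the two forming bonds stand at 36% of their change in bond order. Over to C2 meeting N5, endo shape first this time. Here the calculation has C8-C6 at 1.99 Å and N5-C2 at 2.51 Å at the transition state of the endo formyl-bearing carbon at nitrogen path, and on average the two forming bonds stand at 35% of their change in bond order. The exo shape of this pairing comes with C8-C6 at 2.04 Å and N5-C2 at 2.44 Å at the transition state of the exo formyl-bearing carbon at nitrogen path, and on average the two forming bonds stand at 33% of their change in bond order.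

Now for the heights of these four saddle points. The setting, unless another is named: electronic energy, ωB97M-V/def2-TZVP//B3LYP-D3(BJ)/def2-SVP, the gas phase, with a barrier measured from the separated molecules. In rising order of the barrier in electronic energy above the separated molecules at ωB97M-V/def2-TZVP//B3LYP-D3(BJ)/def2-SVP in the gas phase: the exo formyl-bearing carbon at carbon path, 6.7 kcal/mol, and the endo formyl-bearing carbon at carbon path, 6.9 kcal/mol, about the same; the endo formyl-bearing carbon at nitrogen path, 8.6 kcal/mol; the exo formyl-bearing carbon at nitrogen path, 11.2 kcal/mol.

What about the two shapes of the pairing of C2 with C8? The barrier in electronic energy above the separated molecules at ωB97M-V/def2-TZVP//B3LYP-D3(BJ)/def2-SVP in the gas phase of the endo formyl-bearing carbon at carbon path and that of the exo formyl-bearing carbon at carbon path lie 0.2 kcal/mol apart, which counts as about the same. For these two, the exo formyl-bearing carbon at carbon path and the endo formyl-bearing carbon at carbon path lie too close to name a winner. Two other gaps complete the comparison. The barrier in electronic energy above the separated molecules at ωB97M-V/def2-TZVP//B3LYP-D3(BJ)/def2-SVP in the gas phase of the endo formyl-bearing carbon at nitrogen path lies 1.9 kcal/mol above that of the exo formyl-bearing carbon at carbon path. The barrier in electronic energy above the separated molecules at ωB97M-V/def2-TZVP//B3LYP-D3(BJ)/def2-SVP in the gas phase of the exo formyl-bearing carbon at nitrogen path lies 4.5 kcal/mol above that of the exo formyl-bearing carbon at carbon path. The series as a whole spans a range of 4.5 kcal/mol between the lowest and the highest value of the barrier in electronic energy above the separated molecules at ωB97M-V/def2-TZVP//B3LYP-D3(BJ)/def2-SVP in the gas phase in the series.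

What sets the saddle points apart? Take the balance between the two new bonds. In rising order of the synchronicity at the transition state: the endo formyl-bearing carbon at nitrogen path, 0.51; the exo formyl-bearing carbon at nitrogen path, 0.63; the endo formyl-bearing carbon at carbon path, 0.96, and the exo formyl-bearing carbon at carbon path, 1.00, about the same. Inside each structure, which new bond has come further? For the pairing of C2 with C8, at the transition state of the exo formyl-bearing carbon at carbon path, N5-C6 and C8-C2 are about equally far along, and at the transition state of the endo formyl-bearing carbon at carbon path, N5-C6 and C8-C2 are about equally far along. Then the pairing of C2 with N5: C8-C6 is further along than N5-C2 at the transition state of the endo formyl-bearing carbon at nitrogen path, and at the transition state of the exo formyl-bearing carbon at nitrogen path, C8-C6 is further along than N5-C2. And where do these structures stand on the way from the two molecules to the ring? The transition state is early in all four paths.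

That leaves the far side of each path, the rings themselves. In rising order of the reaction energy in electronic energy between the separate, relaxed molecules of the two sides at ωB97M-V/def2-TZVP//B3LYP-D3(BJ)/def2-SVP in the gas phase: the endo formyl-bearing carbon at nitrogen path, -42.9 kcal/mol, and the exo formyl-bearing carbon at nitrogen path, -42.9 kcal/mol, and the endo formyl-bearing carbon at carbon path, -42.2 kcal/mol, and the exo formyl-bearing carbon at carbon path, -42.2 kcal/mol, about the same.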